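How high is the barrier of this step, and how far does it depend on the calculation behind it?

Begin with what sits at the reacting atoms in the reaction as drawn, `F/[CH:3]=[CH:5]/[CH:2]=[CH2:6].CC(C)[CH:9]=[O:4]>>CC(C)[C@H:9]1[C@@H:3](F)[CH:5]=[CH:2][CH2:6][O:4]1`: a fluorine on C3, an isopropyl group on C9, and two hydrogens on C6. As drawn, from left to right, this step is a hetero-Diels-Alder reaction of a diene with a heterodienophile.

The diene is `[CH2:6]=[CH:2]/[CH:5]=[CH:3]/F`, a chain of four carbons running C3, C5, C2, C6. Its double bonds are C3-C5 and C2-C6, and C5-C2 joins them as a single bond. The fluorine stands at one end of that chain, trans to C2 across C3-C5, and the other end, C6, is a methylene end. The heterodienophile is `CC(C)[CH:9]=[O:4]`, an aldehyde: C9 is double-bonded to O4, and C9 also carries the isopropyl group and one hydrogen.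

Now the bonds. C3-C9 forms, joining the fluorine-bearing end of the diene to the aldehyde carbon. C6-O4 forms, joining the methylene end to the aldehyde oxygen. C5-C2 rises to a double bond. C3-C5 drops to a single bond, C2-C6 drops to a single bond, and C9-O4 drops to a single bond. At the saddle point the reacting atoms form a ring of six atoms, and the transition state is endo.

What is new in the product, `CC(C)[C@@H:9]1[O:4][CH2:6][CH:2]=[CH:5][C@@H:3]1F`, is a six-membered ring with O4 as its one oxygen. C3 now bears the fluorine, one hydrogen and the new bond to C9, and C9 bears the isopropyl group, one hydrogen and O4. Both are drawn as stereocentres.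

Barriers from the separated molecules, in electronic energy, in the gas phase, on geometries optimised at B3LYP-D3(BJ)/def2-SVP. Between B3LYP-D3(BJ)/def2-SVP and B3LYP-D3(BJ)/def2-TZVP this step's barrier moves by +4.4 kcal/mol: from 22.1 kcal/mol to 26.5 kcal/mol. The class's own record, 638 steps computed alike: a median move of +3.9 kcal/mol, eight of ten from +3.0 kcal/mol to +4.9 kcal/mol: this step lies inside that span. In eight of ten or more of these steps the class's median, added to the barrier at B3LYP-D3(BJ)/def2-SVP, gave the barrier at B3LYP-D3(BJ)/def2-TZVP to within 1.0 kcal/mol: on a next step of the class computed alike allow for that much. Tried on this step: 26.0 kcal/mol expected, 26.5 kcal/mol found at B3LYP-D3(BJ)/def2-TZVP: off by 0.5 kcal/mol, inside the allowance.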